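In `[CH2:4]=[S+:8][O-:3].C[C:2]#[C:1]C=O>>C[C:2]1=[C:1](C=O)[O:3][S:8][CH2:4]1`, the two alkyne carbons carry different groups: C2 bears a methyl group, and C1 bears a formyl group, whose carbonyl carbon is bonded directly to C1. As drawn, from left to right, this step is a 1,3-dipolar cycloaddition of a sulfine (a thiocarbonyl oxide) to an alkyne. The sulfine `[CH2:4]=[S+:8][O-:3]` has a methylene end at C4, with two hydrogens on it, and C4 is doubly bonded to S8. S8 carries a formal positive charge and the terminal O3 a formal negative charge. The three atoms form a chain, C4, S8, O3, with S8 in the middle and O3 and C4 at its two ends. In the alkyne `C[C:2]#[C:1]C=O`, C2 and C1 are joined by a triple bond. The methyl group stands on one end of that triple bond, and the carbon-oxygen double bond of the formyl group stands one atom away from the other end, at C1.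

The labels show how the two molecules join. The methylene end C4 meets C2, the alkyne carbon with the methyl group, and the oxygen end O3 meets C1, the alkyne carbon with the formyl group. Two bonds form, C4-C2 and O3-C1. C4-S8 drops to a single bond. C2-C1 drops to a double bond. S8-O3 is drawn as a single bond on both sides of the arrow. The formal charges on S8 and O3 stand in the reactant alone, and the product `CC1=C(C=O)OSC1` is drawn neutral.

In that product a ring of five atoms closes, running C2, C1, O3, S8, C4 and back to C2. S8 is bonded to O3 and C4, and the ring holds O3 and S8 as neighbours. The methyl group stays on C2 and the formyl group stays on C1, and these two ring carbons are the two ends of the ring double bond. C4 is now a ring methylene group between C2 and S8. At the saddle point of this step, the reacting atoms form a ring of five atoms.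

A bond's progress is the share made of its change in Wiberg bond order from end to end of the path; the energies, electronic, in the gas phase, at B3LYP-D3(BJ)/def2-SVP, count from the complex of the two partners. This step's barrier is 16.3 kcal/mol and its reaction energy -60.3 kcal/mol. The saddle point has C4-C2 at 2.06 Å (bond order 0.42) and O3-C1 at 2.42 Å (bond order 0.20). There the two forming bonds have come 30% of their way on the mean; in its class, 405 steps computed alike, the median is 30% and eight of ten lie between 28% and 31%: this step lies at that median. Up to a reaction energy of -57.5 kcal/mol, their median, these steps make up the more downhill half, with saddle points at a median of 29%; the other half at 30%: within a point of each other: in this class the two halves do not part; this step is of the more downhill half. Beside two other classes computed alike, from the most downhill on, each with its median reaction energy and the median of how far the bonds have come at its saddle points: this step's own class, 405 steps: -57.5 kcal/mol, 30%; 162 steps of the kind a [3,3]-sigmatropic rearrangement of an allylic cyanate or thiocyanate to an isocyanate or isothiocyanate: -29.8 kcal/mol, 38%; 508 steps of the kind a [1,5]-sigmatropic hydrogen shift: -3.4 kcal/mol, 49%. Eight of ten or more of the steps of this step's class keep within 2 points of its median; allow for as much on a next step of the class. The def2-SVP basis is too small for the bonds of oxidised sulfur. On the same geometries the more reliable ωB97M-V/def2-TZVP gives this step a barrier of 24.7 kcal/mol and a reaction energy of -48.7 kcal/mol. At ωB97M-V/def2-TZVP the median reaction energy for this step's class would be about -50 kcal/mol in place of -57.5 kcal/mol.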